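Which bonds have to be made and broken in `c1cc(S[C:7]([O:9][CH2:1][CH:6]=[CH2:4])=[S:8])ccn1>>c1cc(S[C:7](=[O:9])[S:8][CH2:4][CH:6]=[CH2:1])ccn1`? S8-C4 forms and O9-C1 breaks.

As drawn, from left to right, this step is a concerted [3,3] rearrangement of an O-allylic thiono compound to the S-allylic thiolo compound.

What does the reactant carry at the reacting atoms? C7 is a thiocarbonyl carbon: it is double-bonded to S8, single-bonded to O9, and joined to a further sulfur atom that stands on a pyridine ring, on the carbon opposite the ring nitrogen. O9 bears the allyl chain. In that chain C1 is the methylene carbon on O9, C6 is the methine carbon, and C4 is the terminal methylene, double-bonded to C6.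

What is new in the product? S8-C7 drops to a single bond and C7-O9 rises to a double bond, and C7 is now a carbonyl carbon bearing two sulfur atoms. C1-C6 rises to a double bond and C6-C4 drops to a single bond, and the chain now stands on S8 through C4, with C1 as its terminal methylene.

What shape do the reacting atoms take at the saddle point? S8, C7, O9, C1, C6 and C4 form a ring of six atoms there, in a boat.

Electronic energies in the gas phase, barriers from the reactant at its lowest located minimum; both levels on geometries from B3LYP-D3(BJ)/def2-SVP.

From B3LYP-D3(BJ)/def2-SVP to B3LYP-D3(BJ)/def2-TZVP this step's barrier goes from 26.0 kcal/mol to 24.1 kcal/mol: by -1.9 kcal/mol. Of its class 201 steps are computed alike: for them that move has a median of -1.4 kcal/mol, and eight of ten lie between -2.1 kcal/mol and -0.8 kcal/mol: this step lies inside that span. Take the barrier at B3LYP-D3(BJ)/def2-SVP of a next step computed alike and add the median of its class; the barrier at B3LYP-D3(BJ)/def2-TZVP should lie within 0.7 kcal/mol of that: in the class itself that held for eight of ten or more of the steps. If nothing is added, this step's barrier at B3LYP-D3(BJ)/def2-SVP is 1.9 kcal/mol off the one at B3LYP-D3(BJ)/def2-TZVP; the sum with the median, 24.6 kcal/mol, is 0.5 kcal/mol off, within the allowance. This step is not among the 201 steps counted.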